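`CC(=O)OC[C:10](=[O:6])[CH:8]=[C:4]=[O:1].[CH:5]#[CH:7]>>CC(=O)OC[c:10]1[o:6][cH:5][cH:7][c:4](=[O:1])[cH:8]1`

`Fc1cccc([C:10]([CH:8]=[C:4]=[O:1])=[O:6])c1.[CH:5]#[CH:7]>>Fc1cccc(-[c:10]2[cH:8][c:4](=[O:1])[cH:7][cH:5][o:6]2)c1`

The two reactions shown share their class: either one, taken from left to right as drawn, is a [4+2] cycloaddition of an alpha-oxoketene with an alkyne to a 4H-pyran-4-one.

In the acetoxymethyl member and the 3-fluorophenyl member alike, the left-hand side holds two molecules: the alkyne, with C5 and C7 joined by a triple bond, and an alpha-oxoketene. In the alpha-oxoketene, the carbonyl carbon C10 is double-bonded to O6 and singly bonded to C8; C8 is double-bonded to C4, and C4 is double-bonded to O1. The right-hand side is one molecule built on a six-membered ring. That ring runs from O6 through C5, C7, C4, C8 and C10 back to O6, and O1 is the carbonyl oxygen on C4. Two bonds form, O6-C5 and C4-C7. No bond breaks as drawn: O6-C10 drops to a single bond, C8-C4 drops to a single bond, C5-C7 drops to a double bond, and C10-C8 rises to a double bond. The one group that is changed stands on C10, an atom whose bonds change, on both sides. In the acetoxymethyl member, C10 bears a methylene carbon carrying the oxygen of an acetate ester; in the 3-fluorophenyl member, it bears a benzene ring with fluorine meta to that link. The ester unit and the fluorine lie further off, beyond the atom bonded to C10.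

Lower means further towards the negative; at 1.0 kcal/mol or less apart, two reaction energies are too close to call; only the kind of energy changes; level and medium stay B3LYP-D3(BJ)/def2-SVP and the gas phase; right-hand side less left-hand side, taken between the separate, relaxed molecules of the two sides: that is either member's reaction energy; the structures of reactants and products were optimised once, at B3LYP-D3(BJ)/def2-SVP, and their harmonic frequencies come from that level too; zero-point correction means adding, for each molecule, the energy that its harmonic vibrations keep at absolute zero. The acetoxymethyl member has a reaction energy of -61.4 kcal/mol in electronic energy, the 3-fluorophenyl member one of -64.5 kcal/mol; the two differ by 3.1 kcal/mol, with the 3-fluorophenyl member the lower. In the zero-point-corrected energy the acetoxymethyl member shows a reaction energy of -55.1 kcal/mol, the 3-fluorophenyl member one of -58.3 kcal/mol; the 3-fluorophenyl member's reaction energy is the lower of the two, by 3.2 kcal/mol. On paper, the 3-fluorophenyl member's reaction forwards and the acetoxymethyl member's backwards add up to an exchange, whose energy is the 3-fluorophenyl member's reaction energy less the acetoxymethyl member's. As the kind of energy changes, the acetoxymethyl member's reaction energy shifts by +6.3 kcal/mol, the 3-fluorophenyl member's by +6.2 kcal/mol; with its sign, the difference is -3.1 kcal/mol before and -3.2 kcal/mol after the change, 0.1 kcal/mol apart. From 231 reactions of this class 335 pairs were formed and counted: by size, reaction energies shift by 5.6 kcal/mol in the median and differences change by 0.1 kcal/mol; eight in ten differences change by no more than 0.3 kcal/mol; ranking is possible in electronic energy for 218 pairs: in the zero-point-corrected energy the ranking comes out the same in 215, opposite in none, too close to call in 3; this pair was itself counted for the class. Looking ahead to the next pair of this class, no correction is applied: the difference in electronic energy is taken over in the zero-point-corrected energy, and eight times out of ten that misses by 0.3 kcal/mol or less; of the 218 ranked pairs the ranking survives in 215; one reaction energy alone shifts by 5.6 kcal/mol in the median, at least double the 0.1 kcal/mol of a difference; the 0.3 kcal/mol reflects how the differences scatter, not how accurate the harmonic treatment is. Carried over unchanged, this pair's difference would be off by 0.1 kcal/mol, within the 0.3 kcal/mol allowed; and the 3-fluorophenyl member keeps the lower reaction energy from electronic energy to the zero-point-corrected energy.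

How often such an estimate holds was counted on some computed cases of the class; for further cases it may hold less often.

With the geometries unchanged, a better level, ωB97M-V/def2-TZVP, gives electronic reaction energies of -56.4 kcal/mol for the acetoxymethyl member and -57.2 kcal/mol for the 3-fluorophenyl member. By those values the two reaction energies are too close to rank. With zero-point energy, by the same corrections as above, they become -50.1 kcal/mol for the acetoxymethyl member and -51.0 kcal/mol for the 3-fluorophenyl member, so there the two reaction energies are too close to rank.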